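`CC(C)[C@H:6](C(F)F)[C:9](=O)[CH:2]=[N+:5]=[N-:8]`

Three bonds have to be made or broken here, C6-C2, C6-C9 and C2-N5, and the reaction as drawn shows them: `CC(C)[C@H:6](C(F)F)[C:9](=O)[CH:2]=[N+:5]=[N-:8]>>CC(C)[C@H:6](C(F)F)[CH:2]=[C:9]=O.[N:5]#[N:8]`. As drawn, from left to right, this step is a Wolff rearrangement.

The starting material is an open-chain diazo ketone. C6 carries one hydrogen, an isopropyl group, a difluoromethyl group and the carbonyl carbon C9. C9 carries the carbonyl oxygen and has two carbon neighbours, C6 and C2. C2 carries one hydrogen and is joined by a double bond to N5. N5 bears the formal positive charge and is joined by a double bond to the terminal nitrogen N8, which bears the formal negative charge. The two fluorines stand on a carbon next to C6, and the bonds of that carbon stay as drawn, as do those of the isopropyl group.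

Between the left side and the right side, one bond forms and two break. C6-C2 forms, a new carbon-carbon bond between two atoms that are joined through C9 in the starting material. C6-C9 breaks. C2-N5 breaks, and with it the link between the carbon skeleton and the two nitrogens is lost. Two further bonds keep their atoms and change in order: C9-C2 rises to a double bond, and N5-N8 rises to a triple bond.

Two molecules stand on the right. One is a ketene, new in its run of two double bonds from C2 through C9 to the oxygen, with C6 now on C2. The other is a neutral nitrogen molecule. As drawn, C6 keeps its handedness, with C2 in the position that C9 held.

Counted from the reactant at its lowest located minimum; in this class one molecule passes through the saddle point; all at B3LYP-D3(BJ)/def2-SVP in the gas phase, the geometries and harmonic frequencies too. Vibrations keep half a quantum each even at absolute zero: the zero-point energy; its change on the way to the saddle point goes into the barrier. This reaction's barrier: 43.7 kcal/mol in electronic energy, 39.9 kcal/mol with zero-point energy; the correction is -3.8 kcal/mol. Four in five of 104 counted reactions of the class show a correction from -3.9 kcal/mol to -3.3 kcal/mol, median -3.6 kcal/mol. For a further reaction of the class: its electronic barrier less 3.6 kcal/mol, margin 0.3 kcal/mol: enough in at least four of five counted reactions. Here: 43.7 kcal/mol less 3.6 kcal/mol leaves 40.1 kcal/mol, against 39.9 kcal/mol computed: 0.2 kcal/mol apart, inside the margin. On the same geometries the more reliable ωB97M-V/def2-TZVP gives this step an electronic barrier of 33.7 kcal/mol.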